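Which bonds change in the step `C[C:7]1(C)[CH:5]=[CH:1][CH:8]=[C:9](C2CCC2)[S:6]1>>C[C:7](C)=[CH:5]/[CH:1]=[CH:8]\[C:9](C1CCC1)=[S:6]`, and where does this step stand in its class?

C7 carries two methyl groups beside its bonds to S6 and C5, and C9 carries a cyclobutyl group beside its bonds to S6 and C8. As drawn, from left to right, this step is a six-electron ring opening of a 2H-thiopyran, in which the bond from sulfur to the saturated ring carbon breaks, to an open-chain thiocarbonyl compound with a cis middle double bond.

The left-hand molecule is a six-membered ring of one sulfur and five carbon atoms, with two carbon-carbon double bonds joined through one single bond. As drawn, these double bonds are C5-C1 and C8-C9, linked by C1-C8. Each of C5, C1 and C8 bears one hydrogen. The right-hand molecule is an open chain of the same atoms, with the carbon bearing the two methyl groups at one end and sulfur at the other. S6-C7 breaks, and no new bond joins atoms that were apart in the reactant. S6-C9 rises to a double bond, C7-C5 rises to a double bond, and C1-C8 rises to a double bond. C5-C1 drops to a single bond, and C8-C9 drops to a single bond. C7 ends with three carbon neighbours, and S6 ends with one.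

By reaction energy is meant the difference between the reactant and the product, each at its lowest located minimum; the geometries come from B3LYP-D3(BJ)/def2-SVP and stay the same at both levels; the energies are electronic, in the gas phase. The reaction energy of this step is 12.3 kcal/mol at B3LYP-D3(BJ)/def2-SVP, 18.9 kcal/mol at ωB97M-V/def2-TZVP: the reaction energy shifts by +6.6 kcal/mol. In this class, with 290 steps counted, the median shift is +5.6 kcal/mol, with eight of ten between +3.8 kcal/mol and +7.0 kcal/mol; this step, one of those counted, lies inside that span. On a further step of the class, the reaction energy at ωB97M-V/def2-TZVP is estimated as the one at B3LYP-D3(BJ)/def2-SVP plus 5.6 kcal/mol, with a margin of 1.8 kcal/mol, that span's farthest reach from its median; such a margin covers the move from one level to the other and says nothing of the error left at the second. This step by the rule: 12.3 kcal/mol plus 5.6 kcal/mol comes to 17.9 kcal/mol; the calculation at ωB97M-V/def2-TZVP has 18.9 kcal/mol; the difference, 1.0 kcal/mol, is inside the margin.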